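`C=CC[N+:2](=[CH2:4])[O-:6].Fc1ccc([C:7]#[CH:9])cc1`

Change only the group on N2: which other quantity moves with the barrier? Let us put one reaction on the board and work toward that. We draw the allyl member: `C=CC[N+:2](=[CH2:4])[O-:6].Fc1ccc([C:7]#[CH:9])cc1>>C=CC[N:2]1[CH2:4][C:7](c2ccc(F)cc2)=[CH:9][O:6]1`. Reading across the arrow, C4 of the left-hand molecule bonds to C7 of the fluorophenyl alkyne, and O6 bonds to C9. Two bonds form, then, C4-C7 and O6-C9, and at the transition state the reacting atoms form a ring of five atoms. On the drawing, C4-N2 drops to a single bond. We also see C7-C9 drawn triple on the left and double on the right. The fluorophenyl group stays on C7, and C9 keeps its hydrogen.

Now the other three starting molecules, each meeting the same alkyne: `[CH2:4]=[N+:2]([O-:6])C1CC1` for the cyclopropyl member, `[CH2:4]=[N+:2]([O-:6])c1ccccc1` for the phenyl member and `[CH2:4]=[N+:2]([O-:6])CC(=O)OC` for the (methoxycarbonyl)methyl member. In every drawing the varied group stands on N2, one bond outside the reacting atoms, and it has no bond to C4, O6, C7 or C9. How do the four sort as drawn? The allyl and (methoxycarbonyl)methyl groups both put a methylene carbon on N2, and the next carbon out has a double bond, to carbon in the allyl group and to oxygen in the ester group. The cyclopropyl and phenyl groups both put a ring carbon straight on N2, from a three-membered ring in one and a six-membered ring in the other. That gives us two pairs on the board.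

How high is each climb, and do those pairs stay together? We fix our convention before any energy appears: unless something else is named, barriers are counted from the separated molecules and given in electronic energy, in the gas phase, at ωB97M-V/def2-TZVP//B3LYP-D3(BJ)/def2-SVP. We start with one member from each pair: the barrier in electronic energy above the separated molecules at ωB97M-V/def2-TZVP//B3LYP-D3(BJ)/def2-SVP in the gas phase for the cyclopropyl member, 15.1 kcal/mol, is higher than that for the allyl member, 12.9 kcal/mol. Beside them we write the remaining two: the barrier in electronic energy above the separated molecules at ωB97M-V/def2-TZVP//B3LYP-D3(BJ)/def2-SVP in the gas phase for the phenyl member, 11.1 kcal/mol, and that for the (methoxycarbonyl)methyl member, 11.9 kcal/mol, are about the same. Across the board the calculation spans a range of 4.0 kcal/mol between the lowest and the highest value of the barrier in electronic energy above the separated molecules at ωB97M-V/def2-TZVP//B3LYP-D3(BJ)/def2-SVP in the gas phase in the series.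

Let us look inside the saddle points next, and for that we need one more convention: the charges are IAO charges and the bond orders are of Wiberg's kind, in the IAO basis, at B3LYP-D3(BJ)/def2-SVP. Where on the path do these structures stand? The transition state is early in all four members. How long is the forming C4-C7 contact in each? The optimised structures have a C4-C7 distance of 2.24 Å at the transition state of the allyl member and a C4-C7 distance of 2.21 Å at the transition state of the cyclopropyl member. Next to these we write a C4-C7 distance of 2.25 Å at the transition state of the phenyl member and a C4-C7 distance of 2.26 Å at the transition state of the (methoxycarbonyl)methyl member.

Which of the two new bonds has come further? Take the cyclopropyl member: C4-C7 has made 34% of its change in bond order at the transition state of the cyclopropyl member, and O6-C9 has made 31% of its change in bond order. We note the verdict of the calculation beside those two figures: at the transition state of the cyclopropyl member, C4-C7 and O6-C9 are about equally far along. We turn to the allyl and phenyl members: C4-C7 and O6-C9 are about equally far along at the transition state of the allyl member, and at the transition state of the phenyl member, C4-C7 and O6-C9 are about equally far along. For the ester-bearing member, C4-C7 and O6-C9 are about equally far along at the transition state of the (methoxycarbonyl)methyl member.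

What about the charge on the oxygen next to N2? O6 is drawn with the negative formal charge on the left and ends up bonded to C9 on the right. For the two members of the methylene pair, the calculation places -0.42 e on O6 at the transition state of the allyl member and -0.41 e on O6 at the transition state of the (methoxycarbonyl)methyl member. The ring-carbon pair carries -0.42 e on O6 at the transition state of the cyclopropyl member and -0.42 e on O6 at the transition state of the phenyl member.

One quantity remains, and it looks at the two ends of the drawn reaction, where the product holds the ring N2, C4, C7, C9, O6. Now the reaction energies. In rising order of the reaction energy in electronic energy between the separate, relaxed molecules of the two sides at ωB97M-V/def2-TZVP//B3LYP-D3(BJ)/def2-SVP in the gas phase: the (methoxycarbonyl)methyl member, -53.1 kcal/mol, and the phenyl member, -52.5 kcal/mol, about the same; the allyl member, -50.5 kcal/mol, and the cyclopropyl member, -50.3 kcal/mol, about the same. Does the reaction energy go along with the barrier here?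

Among the four members, in every pair that differs in both, the lower barrier in electronic energy above the separated molecules at ωB97M-V/def2-TZVP//B3LYP-D3(BJ)/def2-SVP in the gas phase goes with the lower reaction energy between the separate, relaxed molecules of the two sides; in one further pair the barrier differs though the reaction energy does not.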